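A forecaster who sees only the structures has the drawn step, the list of changing bonds, the level and the medium to work with. It has no energy, no length, no bond order and no charge from the calculation. The step as drawn is `C[C:8](=O)[O:5]/[C:3](C)=[CH:1]\[C:2](C)=[N:6]\c1ccoc1>>C[C:8](=O)[N:6](c1ccoc1)/[C:2](C)=[CH:1]\[C:3](C)=[O:5]`. As drawn, from left to right, this step is a 1,5-shift of an acyl group from oxygen to nitrogen.

In the left-hand structure an acetyl group stands on O5, and O5 is joined to C3, which carries a methyl group. C3 is double-bonded to C1, and C1 is single-bonded to C2. C2 carries the second methyl group and a double bond to N6, and N6 bears the furan ring. In the right-hand structure the acetyl group stands on N6, which keeps the furan ring and its bond to C2, and O5 is a carbonyl oxygen on C3. The acetyl carbon C8 keeps its methyl group and its carbonyl oxygen on both sides. At C8, N6-C8 forms and O5-C8 breaks. The chain between the two heteroatoms reorganises in the same step: C2-C1 rises to a double bond, C3-O5 rises to a double bond, N6-C2 drops to a single bond and C1-C3 drops to a single bond.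

The forecaster pictured the imine nitrogen attacking the carbonyl carbon C8 and the enol oxygen departing in one concerted event. It reasoned that C8 would pass through a pseudo-tetrahedral arrangement at the transition state. The forecaster argued that the furyl group on N6 would withdraw some electron density and weaken the nitrogen as a nucleophile. That weakening was expected to raise the barrier. The forecaster judged the step to be downhill, from an enol ester and a comparatively basic imine to a conjugated ketone and an amide. It reasoned that the attack need not be far advanced when the oxygen begins to leave. The forming N6-C8 bond was therefore expected to stand somewhat longer than the breaking O5-C8 bond. The forecaster concluded that the transition state would be central. It also guessed a figure for the barrier and a length for each of the two bonds.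

What remains is to go through the calculation, and the energies come first. Unless something else is named, an energy here is a free energy (low modes after Grimme, 1 M) at ωB97M-V/def2-TZVP on geometries from B3LYP-D3(BJ)/def2-SVP in the gas phase, and a barrier is counted from the minimum at the reactant end of the path. The balance of the step is a reaction energy of -8.5 kcal/mol in free energy (low modes after Grimme, 1 M) between the minima at the two ends of the path at ωB97M-V/def2-TZVP//B3LYP-D3(BJ)/def2-SVP in the gas phase. The climb to the saddle point comes out as a barrier in free energy (low modes after Grimme, 1 M) above the minimum at the reactant end of the path at ωB97M-V/def2-TZVP//B3LYP-D3(BJ)/def2-SVP in the gas phase that comes to 8.5 kcal/mol. The blind forecast of 28.0 kcal/mol for the barrier in free energy (low modes after Grimme, 1 M) above the minimum at the reactant end of the path at ωB97M-V/def2-TZVP//B3LYP-D3(BJ)/def2-SVP in the gas phase came out 19.5 kcal/mol too high.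

Next come the two bonds at C8, beginning with the one that forms. The optimised structures have N6-C8 at 1.40 Å at the product end of the path and N6-C8 at 1.84 Å at the transition state. The forecast of 1.90 Å for N6-C8 came out 0.06 Å too long, which counts as a hit. The bond that breaks shows O5-C8 at 1.38 Å at the reactant end of the path and O5-C8 at 1.56 Å at the transition state. The forecast of 1.75 Å for O5-C8 came out 0.19 Å too long.

How is charge distributed over the three atoms involved at C8, and how far have the bonds come? The bond orders are of Wiberg's kind, in the IAO basis and the charges are IAO charges, at B3LYP-D3(BJ)/def2-SVP. The nitrogen appears as N6 with a charge of -0.29 e at the reactant end of the path and N6 with a charge of -0.20 e at the transition state. The carbon in transit appears as C8 with a charge of 0.54 e at the reactant end of the path and C8 with a charge of 0.51 e at the transition state. The departing oxygen appears as O5 with a charge of -0.33 e at the reactant end of the path and O5 with a charge of -0.36 e at the transition state.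

Six bonds on the list change, and the four that do not touch C8 lie along the chain from N6 to O5. At the saddle point the chain has a C2-C1 bond order of 1.24 and a C3-O5 bond order of 1.24. Beside these stand an N6-C2 bond order of 1.55 and a C1-C3 bond order of 1.50. The two bonds at C8 carry an N6-C8 bond order of 0.47 and an O5-C8 bond order of 0.67. N6-C8 has covered 40% of the way to its product bond order. O5-C8 has covered 32% of the way to its product bond order. The two forming and breaking bonds have made 36% of their change in bond order on average, with a synchronicity of 0.88 at the transition state. The blind forecast that the transition state would be central does not hold: this is an early transition state.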